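`C[C:2](=[O:6])/[CH:5]=[C:4](/Oc1ccccc1)[CH3:8]`

The carbonyl carbon C2 carries a methyl group and the double-bonded oxygen O6. Next to it stands C5, joined by a double bond to C4. C4 bears a phenoxy group and the methyl carbon C8, and H8 is one of the hydrogens on C8. The step as drawn is `C[C:2](=[O:6])/[CH:5]=[C:4](/Oc1ccccc1)[CH3:8]>>C/[C:2]([OH:6])=[CH:5]/[C:4](Oc1ccccc1)=[CH2:8]`.

H8 moves from C8 to O6, so H8-O6 forms and H8-C8 breaks. C8-C4 rises to a double bond and C4-C5 drops to a single bond; C5-C2 rises to a double bond and C2-O6 drops to a single bond. The step drawn here, read from left to right, is a [1,5] sigmatropic shift of hydrogen from a methyl group, cis to the carbonyl group, to the oxygen of an enone or enal, giving a dienol.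

What should the structures lead one to expect? The forecaster reasoned that the product would lie uphill, with the strong carbonyl double bond traded for a carbon-carbon double bond and an oxygen-hydrogen bond. It expected a late transition state for that reason, with H8-C8 largely broken and H8-O6 nearly formed. The forecaster thought the bending needed by the moving hydrogen would make the barrier tall, and it expected the conjugated chain to lower that barrier somewhat. The forecaster expected H8-C8 to change before H8-O6. It expected both changes to fall in the same narrow region of the path, so the path should have a single stage.

Energies and bond orders now take over. Here energies are given in electronic energy at B3LYP-D3(BJ)/def2-SVP in the gas phase and a barrier is counted from the minimum at the reactant end of the path, unless something else is named. Likewise, by bond order is meant the Wiberg bond order in the IAO basis, by charge the IAO charge.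

Where along the path does the saddle point stand? The transition state comes at 46% of the stretch of the path in which the bonds change. Around H8, the point at 46% of the stretch of the path in which the bonds change has an electronic energy at B3LYP-D3(BJ)/def2-SVP in the gas phase of 26.4 kcal/mol above the minimum at the reactant end of the path, with 1.23 Å for H8-O6 (bond order 0.43), 1.42 Å for H8-C8 (0.42).

How high is the climb to this saddle point? The calculation gives a barrier of 29.1 kcal/mol in electronic energy above the minimum at the reactant end of the path at ωB97M-V/def2-TZVP//B3LYP-D3(BJ)/def2-SVP in the gas phase. The path itself has a barrier of 26.4 kcal/mol in electronic energy above the minimum at the reactant end of the path at B3LYP-D3(BJ)/def2-SVP in the gas phase. The blind forecast of 35.0 kcal/mol for the barrier in electronic energy above the minimum at the reactant end of the path at B3LYP-D3(BJ)/def2-SVP in the gas phase was 8.6 kcal/mol too high.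

Concerning the position of the saddle point, the blind forecast that the transition state would be late does not hold: the two forming and breaking bonds have made 55% of their change in bond order at the transition state, on average: by that measure (under 40% early, over 60% late) it is central; where it lies on the way, in per cent of the stretch, is another measure.

How do H8-C8 and H8-O6 stand against each other at the transition state? H8-C8 and H8-O6 are about equally far along at the transition state. Across the stretch, H8-C8 has made half of its change by 44% of the stretch of the path in which the bonds change. For the other bond, H8-O6 has made half of its change by 45% of that stretch. On the sequence, the blind forecast that H8-C8 would change before H8-O6 along the path stays open: the calculation does not settle it.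

The forecast that the path would run in one stage holds: the path has a single stage.

What remains of the path? Then, around H8, the point at 96% of the stretch of the path in which the bonds change has an electronic energy at B3LYP-D3(BJ)/def2-SVP in the gas phase of 17.0 kcal/mol above the minimum at the reactant end of the path, with 0.99 Å for H8-O6 (bond order 0.76), 1.91 Å for H8-C8 (0.08).

The point at 96% of that stretch is not the path's end: its energy stands 3.6 kcal/mol above the minimum at the product end of the path. The step as a whole carries a 13.4 kcal/mol reaction energy in electronic energy between the minima at the two ends of the path at B3LYP-D3(BJ)/def2-SVP in the gas phase.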